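Which bonds have to change in `COC(OC)[C:4]1=[C:6](OC)[CH2:8][N:5]=[N:9][CH2:1]1>>COC(OC)[C:4]([C:6](OC)=[CH2:8])=[CH2:1].[N:9]#[N:5]`, and how high is the barrier?

Begin with the bonds that have to go: C1-N9 and C8-N5 break, and the drawing shows no pair of atoms joined that was apart in the reactant. Those two bonds are the links that tie the nitrogen pair into the ring.

Now read the reactant atom by atom. The ring has six members: C4, C6, C8, N5, N9 and C1. C4 and C6 share the one carbon-carbon double bond of the ring; C4 bears the dimethoxymethyl group and C6 bears a methoxy group. C8 and C1 are methylene carbons, and each of them ties one ring carbon to one nitrogen. N5 and N9 are joined by a double bond.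

Then walk around the ring and see what the other bonds must do. C1 has lost its bond to N9, and C1-C4 rises to a double bond. C8 has lost its bond to N5, and C6-C8 rises to a double bond. Between them, C4-C6 drops to a single bond. N5-N9 rises to a triple bond, and that pair leaves as dinitrogen, `N#N`. What stays behind is the open-chain diene `[CH2:8]=[C:6](OC)[C:4](=[CH2:1])C(OC)OC`, with C4 and C6 as its inner carbons and C1 and C8 as its methylene ends. Count the bonds at C1 in the product: two to hydrogen, two to C4. At C8 the count is two to hydrogen and two to C6.

Energies are electronic, at B3LYP-D3(BJ)/def2-SVP; the barrier is counted from the minimum at the reactant end of the path; each number in a solvent rests on single points at the gas-phase geometries and is set against the gas phase; 0.5 kcal/mol or less counts as about the same. The calculation gives this step a barrier of 9.3 kcal/mol in the gas phase. The dimethoxymethyl group stays on C4 and the methoxy group stays on C6 throughout the step. The conductor-like model raises the barrier by 2.3 kcal/mol in acetonitrile and raises it by 1.3 kcal/mol in toluene. C8 and C1 each carry two hydrogens in the ring and in the diene. SMD raises the barrier by 3.0 kcal/mol in acetonitrile and raises it by 1.6 kcal/mol in toluene. N5 and N9 leave as one molecule, bonded to each other alone. For acetonitrile SMD leaves the barrier 0.7 kcal/mol above the conductor-like model's, the larger of the two gaps between the models. Charges are IAO charges. The labelled atoms are the ring atoms as drawn, C1, C4, C6, C8, N5 and N9: at them C1-N9 and C8-N5 break, C1-C4 and C6-C8 rise to double bonds, C4-C6 drops to a single bond and N5-N9 rises to a triple bond. The labelled atoms bear about as much charge, whatever its sign, at the transition state as at the reactant end of the path. Take 100 steps computed alike whose labelled atoms bear about as much charge, signs aside, at the transition state: acetonitrile in the conductor-like model lowers the barrier in 51 of them, leaves it about the same in 33 and raises it in 16; this step is among the 16 with the higher barrier; in SMD acetonitrile raises this step's barrier.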